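`CCC[CH2:8][C:4]#[N:9]`

The question is how far apart two kinds of calculation place the barrier of this one step, whether the step goes with its class, and what is to be allowed for on a next step of that class. As drawn, the reacting methylene carbon C8 carries a propyl chain and the cyano group, with C4 as the cyano carbon and N9 as the cyano nitrogen: `CCC[CH2:8][C:4]#[N:9]>>CCC[CH2:8][N+:9]#[C-:4]`. This step is classed by the bonds that change in it: a carbon-nitrogen bond forms and a carbon-carbon bond breaks; the other members are steps that start from one molecule, taken from two public data sets and computed anew, that share this pattern. The sorting looks at the changing bonds and at which of them share an atom, at nothing beyond in the molecule; the members hold up to 10 non-hydrogen atoms. The reactant `CCC[CH2:8][C:4]#[N:9]` is pentanenitrile, an open chain with no ring. N9 is the terminal atom of the molecule and has C4 as its only neighbour, and neither of these two atoms bears a hydrogen or a formal charge. C8 bears two hydrogens. Two bonds change: C8-C4 breaks and C8-N9 forms, with C8 common to both bonds and their other ends, C4 and N9, bonded to each other. The product `[C-:4]#[N+:9][CH2:8]CCC` is butyl isocyanide: the new bond places N9 on C8, N9 now bears a formal positive charge and has two neighbours, and C4 is the terminal atom with a formal negative charge. On geometries from B3LYP-D3(BJ)/def2-SVP throughout: electronic energies in the gas phase, with barriers from the minimum at the reactant end of the path. This step's barrier is 59.3 kcal/mol at M06-2X/def2-TZVP and 58.4 kcal/mol at ωB97M-V/def2-TZVP: it moves by -0.9 kcal/mol. Eight of ten of the 297 steps of its class computed alike show a move between -1.4 kcal/mol and +2.3 kcal/mol, with a median of -0.6 kcal/mol: this step lies inside that span. The class moves by -0.6 kcal/mol in the median, by less than its allowance; on a single step the median may help or not; the barrier at ωB97M-V/def2-TZVP of a next step computed alike is estimated by its barrier at M06-2X/def2-TZVP with the class's median added, give or take 2.9 kcal/mol: the sum lay that near in eight of ten or more of the steps counted. Taken as it is, this step's barrier at M06-2X/def2-TZVP misses the one at ωB97M-V/def2-TZVP by 0.9 kcal/mol; with the median added the sum reads 58.7 kcal/mol and misses by 0.3 kcal/mol: within the allowance. This step belongs to the 297 steps counted.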